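I start with the drawing. `c1ccc([N-:2][N+:9]#[CH:8])cc1.c1cc(C[C:7]#[CH:3])co1>>c1ccc(-[n:2]2[n:9][cH:8][c:7](Cc3ccoc3)[cH:3]2)cc1` The left partner is a chain of three atoms: C8, N9 and N2. A phenyl ring sits on N2, which carries the formal negative charge. N9 carries the formal positive charge. C8 bears one hydrogen and no other group. The right partner is a terminal alkyne. C3 bears a hydrogen. C7 bears a methylene group, and that methylene links to a furan ring at a carbon one atom removed from the ring oxygen. Two bonds form: C8-C7 and N2-C3. The atoms C8, N9, N2, C3 and C7 end up in one ring, with the phenyl ring still on N2 and the methylene group still on C7.

The step drawn here, read from left to right, is a 1,3-dipolar cycloaddition of a nitrile imine to an alkyne.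

Now my questions. How high is the barrier of this step? Which kind of energy do I quote? How far does the number move when I vary the kind of energy, the level or the medium?

I need a reference point. Unless something else is named, an energy here is an electronic energy at ωB97M-V/def2-TZVP on geometries from B3LYP-D3(BJ)/def2-SVP in the gas phase and a barrier is counted from the separated molecules. I begin with the bare number: the calculation finds a barrier of 8.4 kcal/mol in electronic energy above the separated molecules at ωB97M-V/def2-TZVP//B3LYP-D3(BJ)/def2-SVP in the gas phase.

Now I go through the kinds of energy, one term at a time. One term on, I hold a barrier of 9.1 kcal/mol in electronic energy with zero-point energy above the separated molecules at ωB97M-V/def2-TZVP//B3LYP-D3(BJ)/def2-SVP in the gas phase. Another term on, I write down a barrier of 8.9 kcal/mol in enthalpy above the separated molecules at ωB97M-V/def2-TZVP//B3LYP-D3(BJ)/def2-SVP in the gas phase. I step across to a barrier of 21.0 kcal/mol in free energy (harmonic, 1 atm) above the separated molecules at ωB97M-V/def2-TZVP//B3LYP-D3(BJ)/def2-SVP in the gas phase. Swapping the treatment of the vibrations, I note a barrier of 22.7 kcal/mol in free energy (low modes after Grimme, 1 atm) above the separated molecules at ωB97M-V/def2-TZVP//B3LYP-D3(BJ)/def2-SVP in the gas phase.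

The reference state is still open. The standard state of a free energy for a dissolved species is the reference condition for that energy, a fixed concentration of molecules in place of a fixed pressure. On that reference I note a barrier of 19.1 kcal/mol in free energy (harmonic, 1 M) above the separated molecules at ωB97M-V/def2-TZVP//B3LYP-D3(BJ)/def2-SVP in the gas phase. With the other treatment of the vibrations, I arrive at a barrier of 20.8 kcal/mol in free energy (low modes after Grimme, 1 M) above the separated molecules at ωB97M-V/def2-TZVP//B3LYP-D3(BJ)/def2-SVP in the gas phase.

Next I keep the geometries and swap the method. With the saddle point and the minima on both sides kept as optimised at B3LYP-D3(BJ)/def2-SVP, the barrier in electronic energy above the separated molecules in the gas phase comes to 5.0 kcal/mol at B3LYP-D3(BJ)/def2-SVP, 7.1 kcal/mol at B3LYP-D3(BJ)/def2-TZVP, 6.2 kcal/mol at PBE0-D3(BJ)/def2-TZVP and 8.4 kcal/mol at ωB97M-V/def2-TZVP. I take the shifts one at a time. With B3LYP-D3(BJ)/def2-SVP as the reference, B3LYP-D3(BJ)/def2-TZVP//B3LYP-D3(BJ)/def2-SVP gives a barrier, counted from the separated molecules, that is 2.1 kcal/mol higher, in electronic energy in the gas phase. In the same comparison, with B3LYP-D3(BJ)/def2-SVP as the reference, PBE0-D3(BJ)/def2-TZVP//B3LYP-D3(BJ)/def2-SVP gives a barrier, counted from the separated molecules, that is 1.2 kcal/mol higher, in electronic energy in the gas phase.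

Last, I surround the molecules with a continuum. I take one solvent with two models, then a second solvent with the same two. For the opening case, the barrier, counted from the separated molecules, rises by 2.1 kcal/mol on the way from the gas phase into a conductor-like polarizable continuum model of acetonitrile, at B3LYP-D3(BJ)/def2-SVP, in electronic energy. With the second model, the barrier, counted from the separated molecules, rises by 1.4 kcal/mol on the way from the gas phase into the SMD (solvation model based on density) continuum model of acetonitrile, at B3LYP-D3(BJ)/def2-SVP, in electronic energy. Turning to the other solvent, the barrier, counted from the separated molecules, rises by 1.2 kcal/mol on the way from the gas phase into a conductor-like polarizable continuum model of toluene, at B3LYP-D3(BJ)/def2-SVP, in electronic energy. For the final pairing, the barrier, counted from the separated molecules, moves by 0.6 kcal/mol on the way from the gas phase into the SMD (solvation model based on density) continuum model of toluene, at B3LYP-D3(BJ)/def2-SVP, in electronic energy: the two values count as about the same.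

Where does the step lead? The path ends with a reaction energy of -100.8 kcal/mol in electronic energy between the minima at the two ends of the path at B3LYP-D3(BJ)/def2-SVP in the gas phase. The step has a reaction energy of -104.2 kcal/mol in electronic energy between the minima at the two ends of the path at ωB97M-V/def2-TZVP//B3LYP-D3(BJ)/def2-SVP in the gas phase.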